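`CN1CC[C@@H](c2ccc(Cl)cc2)[C@@H](C[S@+]([O-])[CH2:4][C:3]([N:1]([CH3:2])[CH3:6])=[O:5])C1`

The rings first: a piperidine with a methyl on its nitrogen, and a chlorophenyl ring, chlorine opposite its point of attachment, joined by a single bond straight to a piperidine carbon. The neighbouring ring carbon carries a methylene, then a sulfinyl sulfur, then the methylene C4, which leads to the carbonyl carbon C3 with its oxygen O5. Here is the whole molecule: `CN1CC[C@@H](c2ccc(Cl)cc2)[C@@H](C[S@+]([O-])[CH2:4][C:3]([N:1]([CH3:2])[CH3:6])=[O:5])C1`. You asked: how tall is the barrier to turning the dimethylamino group about C3-N1? That bond is the moving part, and N1 carries the methyls C2 and C6. No bond forms or breaks: this is a rotation around the bond from carbon to nitrogen of a tertiary amide. Follow the labels on those methyls, for they alone tell the forms apart. Behind both geometries and energies stands OrbMol v2 (a neural network potential).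

A forecaster saw the structures, the kind of step and a remark on the starting form, and no number. It reasoned that C3-N1 was an amide bond held stiff by the electrons of N1 spreading into the carbonyl, and that turning the dimethylamino group broke this overlap and supplied most of the barrier. With C2 and C6 equivalent, it took the path to be almost symmetric, the end state differing from the start only in small conformational details. At the saddle it pictured N1 pyramidalising, its electron pair pointing away from the carbonyl, and the axis stretching toward a plain single bond between carbon and an amine nitrogen. It judged that the sulfinyl group on C4 withdrew electrons, made the carbonyl carbon a slightly better acceptor and raised the barrier modestly above that of a simple dimethylacetamide-type amide. Against this it set the relief of strain between the methyl nearest C4 and that arm on twisting, allowed a little extra for shifting polar contacts of the sulfinyl oxygen, and treated the piperidine and chlorophenyl as remote. It concluded that these effects roughly cancelled and committed to a single figure for the barrier.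

OrbMol v2 aims to copy ωB97M-V/def2-TZVPD. Here is what the calculation found. Gas-phase electronic energy is meant, counted from the starting form, unless said otherwise. The path climbs over an 18.9 kcal/mol barrier in electronic energy. The path was traced from one starting conformer. On the barrier in electronic energy the forecaster named 17.0 kcal/mol, which is 1.9 kcal/mol too low. A free energy barrier of 18.7 kcal/mol at 298 K and one atmosphere (Grimme's treatment of low modes) stands alongside it. End minus start is 0.1 kcal/mol in electronic energy, too little to call one the lower. In free energy at 298 K, end minus start is -0.3 kcal/mol.

Now follow the atoms. C3-N1 comes to 1.43 Å in the transition state, against 1.35 Å in the form it leaves and 1.35 Å in the form it reaches. On the axis at the saddle point the forecaster gave 1.45 Å, which is 0.02 Å too long. The sum of the three bond angles at N1 moves from 360° through about 330° at the saddle point to 360°. C3-O5 is 1.23 Å in the form it leaves, 1.21 Å at the saddle point and 1.23 Å in the form it reaches. At the transition state C3-C4 comes to 1.50 Å; it is 1.51 Å in the form it leaves and 1.51 Å in the form it reaches. The torsion angle O5-C3-N1-C6 moves from about 180° through 60° at the transition state to about 0°. The dihedral angle O5-C3-N1-C2 passes from about -5° in the form it leaves to -63° at the saddle point and to about 180° in the form it reaches. At the saddle point both groups on N1 lean toward O5, one on each face of the carbonyl plane. The side of O5 is held by C2 in the form it leaves and by C6 in the form it reaches. Just one of the two ways over the top was followed.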